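`C[C@@:5](C(=O)C(F)(F)F)([CH2:4][CH:2]=[CH2:9])[CH:1]=[CH2:6]>>C/[C:5](C(=O)C(F)(F)F)=[CH:1]\[CH2:6][CH2:9][CH:2]=[CH2:4]`

`C[C@:5](C(F)(F)C(F)(F)F)([CH2:4][CH:2]=[CH2:9])[CH:1]=[CH2:6]>>C/[C:5](C(F)(F)C(F)(F)F)=[CH:1]\[CH2:6][CH2:9][CH:2]=[CH2:4]`

The pair shown is made of two reactions of a single class: from left to right as drawn, a Cope rearrangement each time.

Both reactions share one set of reacting atoms, C1, C2, C4, C5, C6 and C9, and one change of bonds among them. On the left-hand side of the trifluoroacetyl member and of the pentafluoroethyl member stands an open-chain molecule with a quaternary carbon, C5, that carries a methyl group, a vinyl group made of C1 and C6, and an allyl group made of C4, C2 and C9. On the right-hand side stands an open-chain alkene in which the chain runs from C5 through C1, C6, C9 and C2 to C4. The bond C9-C6 forms, and the bond C4-C5 breaks. C5-C1 rises to a double bond, and so does C2-C4. C1-C6 drops to a single bond, and so does C9-C2. The one group that is changed is the remaining group on C5: a trifluoroacetyl group in the trifluoroacetyl member, a pentafluoroethyl group in the pentafluoroethyl member. On both sides it sits directly on C5, an atom whose bonds change. C5 is a stereocentre on the left-hand side and an alkene carbon on the right-hand side.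

The structures of reactants and products were optimised once, at B3LYP-D3(BJ)/def2-SVP, and their harmonic frequencies come from that level too; lower means more negative or less positive, and a lower member is named only where the two differ by more than 1.0 kcal/mol; the level B3LYP-D3(BJ)/def2-SVP and the gas phase are common to the four reaction energies; a reaction energy is, for both members, the difference between the reactant and the product, each at its lowest located minimum, left-hand side subtracted from right-hand side; the conditions behind a free energy are an ideal gas at 1 atm for each molecule, and 298.15 K.

Taken in electronic energy, the reaction energy is -7.4 kcal/mol in the trifluoroacetyl member's case and -4.6 kcal/mol in the pentafluoroethyl member's; the difference comes to 2.8 kcal/mol, and the lower value belongs to the trifluoroacetyl member.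

The trifluoroacetyl member has a reaction energy of -8.8 kcal/mol in free energy, the pentafluoroethyl member one of -5.7 kcal/mol: a difference of 3.1 kcal/mol, and the trifluoroacetyl member lies lower.

The difference, the pentafluoroethyl member's reaction energy less the trifluoroacetyl member's, is itself a reaction energy: that of a formal exchange, the pentafluoroethyl member's reaction run forwards and the trifluoroacetyl member's run backwards.

The shifts from electronic energy to free energy are -1.4 kcal/mol (the trifluoroacetyl member) and -1.1 kcal/mol (the pentafluoroethyl member); the difference reads +2.8 kcal/mol in electronic energy and +3.1 kcal/mol in free energy and so changes by 0.3 kcal/mol.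

For 218 pairs from 172 reactions of the class, by size, reaction energies shift by 0.6 kcal/mol in the median and differences change by 0.7 kcal/mol; eight in ten differences change by no more than 1.1 kcal/mol; a lower member can be named in electronic energy in 157 pairs: in free energy the same member is lower in 135, the other in none, and the call is too close in 22; this pair is part of that count.

On a further pair from this class, the difference in free energy can be put equal to the one in electronic energy, a rule that is off by 1.1 kcal/mol or less eight times out of ten; of the 157 ranked pairs the ranking survives in 135; for a single reaction energy the median shift, 0.6 kcal/mol, is not above the 0.7 kcal/mol by which a difference changes; the 1.1 kcal/mol reflects how the differences scatter, not how accurate the harmonic treatment is.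

Carried over unchanged, this pair's difference would be off by 0.3 kcal/mol, within the 1.1 kcal/mol allowed; the ranking is the same both times: the trifluoroacetyl member lies lower in electronic energy and in free energy.

How often such an estimate holds was counted on some computed cases of the class; for further cases it may hold less often.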